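Each of the four reactions pairs the same azide with a terminal alkyne, and the drawing shows what stands on each reacting atom. In the dimethoxymethyl member, `C[N:7]=[N+:4]=[N-:5].COC(C[C:1]#[CH:8])OC>>COC(C[c:1]1[n:7](C)[n:4][n:5][cH:8]1)OC`, N7 bears the methyl group and N5 sits bare at the other end of the azide. On the alkyne, C8 carries a hydrogen and C1 carries a methylene group. Two bonds form, N7-C1 and N5-C8, and the reacting atoms make a ring of five atoms at the transition state. The product is a triazole with the methyl group and the methylene group on neighbouring ring atoms.

Only the group on that methylene varies. The alkyne `C#CCC(OC)OC` has the dimethoxymethyl group, a saturated carbon with two methoxy groups. In `C#CCc1ccc(Cl)cc1` the methylene holds a 4-chlorophenyl ring, in `C#CCc1ccccc1F` a 2-fluorophenyl ring and in `C#CCc1cccc(F)c1` a 3-fluorophenyl ring. Three members thus share a halogen-bearing benzene ring, with the element or its place changing, and the dimethoxymethyl member has an open chain with two oxygens.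

The forecaster reasoned that a group this remote would act on the alkyne only weakly. It reasoned that a barrier counted from the complex of the two partners would grow with whatever steadied that complex. The forecaster pictured the azide lying across a halogenated ring in that complex and expected that contact to be lost on the way to the transition state. Chlorine should extend the ring and be the most polarizable atom, so the 4-chlorophenyl member should have the highest barrier. The 2-fluorophenyl member was expected to lie slightly below the 3-fluorophenyl member, because the forecaster thought that the nearby fluorine would pull hardest on C1 and ease the approach of N7. The dimethoxymethyl member should offer no such surface, so its complex should be shallower and its barrier the lowest of the four.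

The setting, unless another is named: electronic energy, ωB97M-V/def2-TZVP//B3LYP-D3(BJ)/def2-SVP, the gas phase; a barrier is measured from the complex of the two partners. On the ranking, the blind forecast that the barriers would rise in the order the dimethoxymethyl member, the 2-fluorophenyl member, the 3-fluorophenyl member and the 4-chlorophenyl member stays open: the calculation does not settle it: in rising order of the barrier in electronic energy above the complex of the two partners at ωB97M-V/def2-TZVP//B3LYP-D3(BJ)/def2-SVP in the gas phase: the dimethoxymethyl member, 23.3 kcal/mol, and the 3-fluorophenyl member, 23.8 kcal/mol, and the 4-chlorophenyl member, 24.0 kcal/mol, and the 2-fluorophenyl member, 24.1 kcal/mol, about the same. The four values span a range of 0.8 kcal/mol between the lowest and the highest value of the barrier in electronic energy above the complex of the two partners at ωB97M-V/def2-TZVP//B3LYP-D3(BJ)/def2-SVP in the gas phase in the series. Beside it stands a range of 0.5 kcal/mol between the lowest and the highest value of the barrier in electronic energy above the complex of the two partners at B3LYP-D3(BJ)/def2-SVP in the gas phase in the series.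

Does the reaction energy change from member to member along with the barrier? In rising order of the reaction energy in electronic energy between the minima at the two ends of the path at ωB97M-V/def2-TZVP//B3LYP-D3(BJ)/def2-SVP in the gas phase: the dimethoxymethyl member, -71.4 kcal/mol, and the 3-fluorophenyl member, -70.9 kcal/mol, and the 4-chlorophenyl member, -70.8 kcal/mol, and the 2-fluorophenyl member, -70.4 kcal/mol, about the same.

The next questions concern the transition state itself. Bond orders are Wiberg bond orders in the IAO basis and charges are IAO charges, at B3LYP-D3(BJ)/def2-SVP. How far have the forming bonds come at that point? The two forming bonds have made 22% of their change in bond order on average at the transition state of the dimethoxymethyl member, and the two forming bonds have made 22% of their change in bond order on average at the transition state of the 4-chlorophenyl member. In the calculation, the two forming bonds have made 22% of their change in bond order on average at the transition state of the 2-fluorophenyl member, and the two forming bonds have made 22% of their change in bond order on average at the transition state of the 3-fluorophenyl member. The transition state is early in all four members.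

How evenly do the two bonds change? The optimised structures give a synchronicity of 0.91 at the transition state of the dimethoxymethyl member, next to a synchronicity of 0.92 at the transition state of the 4-chlorophenyl member. The remaining pair have a synchronicity of 0.92 at the transition state of the 2-fluorophenyl member and a synchronicity of 0.92 at the transition state of the 3-fluorophenyl member. Bond by bond, N5-C8 and N7-C1 are about equally far along at the transition state of the 4-chlorophenyl member, N5-C8 and N7-C1 are about equally far along at the transition state of the 2-fluorophenyl member, and N5-C8 and N7-C1 are about equally far along at the transition state of the 3-fluorophenyl member.

What remains is the charge on the two alkyne carbons, the atoms closest to the varied group. At C1 the dimethoxymethyl structure has a charge of 0.01 e on C1 at the transition state of the dimethoxymethyl member, set beside a charge of 0.00 e on C1 at the transition state of the 4-chlorophenyl member. The fluorinated rings give a charge of 0.00 e on C1 at the transition state of the 2-fluorophenyl member and a charge of 0.00 e on C1 at the transition state of the 3-fluorophenyl member. At the terminal carbon the calculation has a charge of -0.22 e on C8 at the transition state of the dimethoxymethyl member, with a charge of -0.23 e on C8 at the transition state of the 4-chlorophenyl member alongside it.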